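Which bonds change in the step `C/[C:7]([N:6]=[N+:3]=[N-:1])=[N:9]\c1cccc(Cl)c1>>C[c:7]1[n:6][n:3][n:1][n:9]1-c1cccc(Cl)c1`, and how high is its barrier?

As drawn, C7 carries a methyl group, the azide chain through N6 and a double bond to N9, and N9 carries a phenyl ring with chlorine at the meta position. The aryl group stands on the same side of the N9-C7 double bond as the methyl group. The azide chain runs N6, N3, N1, with a formal positive charge on N3 and a formal negative charge on the terminal N1. Both nitrogen ends are linked through C7, so N9 and N1 stand at the two ends of a chain of five atoms: N9, C7, N6, N3, N1. A single new bond between these ends closes a ring of five atoms. That bond is N9-N1, and it is the one bond that forms in the step. As drawn, no bond breaks and no atom leaves, so reactant and product are isomers. In the product the methyl group still stands on C7 and the aryl group still stands on N9, now as neighbours on the ring, and the formal charges of the azide chain are gone. Writing the ring with localised bonds, C7-N6 rises to a double bond, and N9-C7 and N6-N3 drop to single bonds. The methyl group, the phenyl ring and the chlorine keep all their bonds. How high, then, is the saddle point between the open chain and the ring?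

Each number in a solvent rests on single points at the gas-phase geometries, in electronic energy at B3LYP-D3(BJ)/def2-SVP, and is set against the gas phase; the barrier is counted from the minimum at the reactant end of the path; up to 0.5 kcal/mol counts as about the same. For the closure of the chain the calculation finds a barrier of 14.5 kcal/mol in the gas phase. Acetonitrile lowers the barrier by 0.5 kcal/mol in the conductor-like model and lowers it by 1.3 kcal/mol in SMD: the first counts as about the same as in the gas phase. Toluene lowers the barrier by 0.3 kcal/mol in the conductor-like model and lowers it by 1.0 kcal/mol in SMD: the first counts as about the same as in the gas phase. In the conductor-like model the barrier comes out about the same in acetonitrile and in toluene: 0.2 kcal/mol apart. By charge is meant the IAO charge. The labelled atoms are C7 with its methyl group, N9 with its aryl group, and the azide nitrogens N6, N3 and N1; at them N9-N1 forms, while C7-N6, N9-C7 and N3-N1 change their computed bond order, though N3-N1 is written as a double bond both in the azide and in the ring with localised bonds. At the transition state the labelled atoms bear 0.26 e less charge, signs aside, than at the reactant end of the path. In every 100 steps computed alike whose labelled atoms bear over 0.10 e less charge, signs aside, at the transition state, acetonitrile in the conductor-like model lowers the barrier in 31, raises it in 33 and leaves it about the same in 36: this step belongs to the 36 with about the same barrier; in SMD acetonitrile lowers this step's barrier.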